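`C[C@@:7]1([CH:2]=O)[CH:1]=[CH:4][CH:3]=[C:5]1Br`

Look first at C7 in the ring: it carries a methyl group and a formyl group, and the formyl carbon is C2. One ring neighbour of C7 is C5, which bears the bromine. The other is C1, which bears a hydrogen. The remaining ring carbons, C3 and C4, carry one hydrogen each, and the ring holds two double bonds, C1-C4 and C3-C5. Here is the step as drawn: `C[C@@:7]1([CH:2]=O)[CH:1]=[CH:4][CH:3]=[C:5]1Br>>C[C:7]1=[C:5](Br)[CH:3]=[CH:4][C@H:1]1[CH:2]=O`. As drawn, from left to right, this step is a [1,5]-sigmatropic shift of an acyl group around a cyclopentadiene ring.

What has to change? C2-C7 breaks and C2-C1 forms. Around the ring, C1-C4 drops to a single bond. C3-C5 drops to a single bond as well. C7-C5 rises to a double bond, and so does C4-C3. Read the right-hand side and you find C7 with its methyl group, C5 with its bromine, and C1 holding the formyl carbon beside its hydrogen.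

Now ask what the structures alone lead you to anticipate. From them one would expect C2 to bridge C7 and C1 in a single cyclic transition state. The forecaster reasoned that the carbonyl could take up electron density from the diene, so the shift should come more easily than that of a saturated alkyl group. The forecaster argued that cyclic shifts of this kind should make and break their bonds in step. It concluded that the two bonds would change together, at a transition state central on the path, in a single stage.

Now to the calculation, and first to what its energies mean: unless something else is named, an energy here is an electronic energy at B3LYP-D3(BJ)/def2-SVP in the gas phase and a barrier is counted from the minimum at the reactant end of the path. For the bonds you need one convention too: by bond order is meant the Wiberg bond order in the IAO basis, by charge the IAO charge.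

Where does the transition state lie? 40% of the stretch of the path in which the bonds change lies before the transition state. The blind forecast that the transition state would be central holds: judged by how far the bond changes have come at the transition state, 49% on average (under 40% early, over 60% late), the transition state is central; the per cent of the stretch says where it lies on the way, which is another measure. Put your eye on C2 and on the ring carbons C1 and C7. 40% into the stretch of the path in which the bonds change, the electronic energy at B3LYP-D3(BJ)/def2-SVP in the gas phase stands at 13.9 kcal/mol above the minimum at the reactant end of the path; C2-C1 is 1.86 Å long (bond order 0.45), C2-C7 is 1.86 Å long (0.45).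

Do C2-C7 and C2-C1 change together, or one after the other? The blind forecast that the two bonds would change together along the path holds: along the path C2-C7 and C2-C1 change together.

How high is the barrier? One figure is a 14.8 kcal/mol barrier at ωB97M-V/def2-TZVP//B3LYP-D3(BJ)/def2-SVP in the gas phase, in electronic energy, above the minimum at the reactant end of the path. The path's own figure is a 13.9 kcal/mol barrier at B3LYP-D3(BJ)/def2-SVP in the gas phase, in electronic energy, above the minimum at the reactant end of the path. On that height, the blind forecast of 20.0 kcal/mol for the barrier in electronic energy above the minimum at the reactant end of the path at B3LYP-D3(BJ)/def2-SVP in the gas phase came out 6.1 kcal/mol too high. The blind forecast that the path would run in one stage holds: the path has a single stage.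

Now follow C2-C1 and C2-C7 onward. 98% into the stretch of the path in which the bonds change, the electronic energy at B3LYP-D3(BJ)/def2-SVP in the gas phase stands at 1.1 kcal/mol above the minimum at the reactant end of the path; C2-C1 is 1.56 Å long (bond order 0.88), C2-C7 is 2.27 Å long (0.08). The point at 98% of that stretch is not the path's end: its energy stands 2.5 kcal/mol above the minimum at the product end of the path. The step has a -1.4 kcal/mol reaction energy at B3LYP-D3(BJ)/def2-SVP in the gas phase, in electronic energy, between the minima at the two ends of the path.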